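I start from the step as drawn: `CCC[C:9]#[N+:3][N-:7]C.FC(F)(F)[C:6]#[N:5]>>CCC[c:9]1[n:3][n:7](C)[c:6](C(F)(F)F)[n:5]1`. Two bonds have to form, C9-N5 and N7-C6. No bond breaks as drawn. C9-N3 and N5-C6 are triple bonds on the left, and each of them ends up inside the new ring on the right. As drawn, from left to right, this step is a 1,3-dipolar cycloaddition of a nitrile imine to a cyano group. Partner A is `CCC[C:9]#[N+:3][N-:7]C`, which bears N3, N7 and C9, and partner B is `[N:5]#[C:6]C(F)(F)F`, which bears N5 and C6.

Now the groups. A propyl chain sits on C9 and a methyl group sits on N7. A trifluoromethyl group sits on C6, and N5 carries no group at all. The product is a five-membered ring.

That leaves me four questions. How far apart are the reacting atoms at the saddle point? How much have the two triple bonds changed there? Which partner gives electrons? How high is the climb?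

I take the geometry now. The saddle point has 2.38 Å for C9-N5 and 2.14 Å for N7-C6 at the transition state. For scale, I put beside them a C9-N5 distance of 1.37 Å at the product end of the path and an N7-C6 distance of 1.36 Å.

Distances alone are a poor yardstick of progress, and I want a second one. For that, the bond orders are of Wiberg's kind, in the IAO basis and the charges are IAO charges, at B3LYP-D3(BJ)/def2-SVP. The two new bonds stand at C9-N5 with a bond order of 0.17 at the transition state and N7-C6 with a bond order of 0.26. As a share of the way, C9-N5 has covered 12% of the way to its product bond order, and N7-C6 has covered 19% of the way to its product bond order. The two drawn triple bonds come in at C9-N3 with a bond order of 2.17 and N5-C6 with a bond order of 2.63. The two forming bonds have made 15% of their change in bond order on average, and this is an early transition state. The path runs in one stage, with a synchronicity of 0.79 at the transition state.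

Next, the electrons. Partner A has given up 0.19 e of charge at the transition state, and partner B has taken up 0.19 e of charge at the transition state. I check one atom of partner B, N5, which has a charge of -0.19 e on N5 at the reactant end of the path and then a charge of -0.27 e on N5 at the transition state.

Now I turn to the height. Here the level is ωB97X-D/def2-TZVP//B3LYP-D3(BJ)/def2-SVP in the gas phase, energies are told in electronic energy and a barrier is measured from the complex of the two partners, save where something else is named. The climb to this saddle point comes out as a 6.1 kcal/mol barrier above the complex of the two partners, in electronic energy at ωB97X-D/def2-TZVP//B3LYP-D3(BJ)/def2-SVP in the gas phase. Where does the step end? The calculation gives a -89.4 kcal/mol reaction energy between the minima at the two ends of the path, in electronic energy at ωB97X-D/def2-TZVP//B3LYP-D3(BJ)/def2-SVP in the gas phase.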